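Which bonds have to be made and broken between the labelled atoms of `CC[N+:2](=[CH2:5])[O-:1].N#CC[CH:6]=[CH2:4]>>CC[N:2]1[CH2:5][C@@H:6](CC#N)[CH2:4][O:1]1`, and how far does the barrier of this step depend on the kind of calculation behind it? As drawn, from left to right, this step is a 1,3-dipolar cycloaddition of a nitrone to an alkene. The bonds to make are C5-C6 and O1-C4. As drawn, no bond is cleaved outright: C5-N2 drops to a single bond, and C6-C4 drops to a single bond. N2-O1 is drawn as a single bond on both sides of the arrow. In the nitrone, N2 carries a formal positive charge and an ethyl group. It is joined by its double bond to the methylene carbon C5, which bears two hydrogens, and it holds O1, which carries a formal negative charge. The alkene is monosubstituted: C4 is its terminal methylene carbon with two hydrogens, and C6 bears one hydrogen and a cyanomethyl group, whose cyano carbon lies one carbon away from C6. C5 of the nitrone meets the substituted carbon C6, and O1 meets the terminal carbon C4. New in the product is a saturated five-membered ring, running O1, N2, C5, C6, C4. The formal charges are gone, N2 is a neutral ring nitrogen with its ethyl group, and C6 is a stereocentre bearing the cyanomethyl group, drawn as one configuration. At the saddle point the reacting atoms form a ring of five atoms, and the transition state is endo. Both barriers are electronic energies in the gas phase, counted from the separated molecules, on geometries from B3LYP-D3(BJ)/def2-SVP. -0.5 kcal/mol: by so much this step's barrier moves from M06-2X/def2-TZVP, 12.5 kcal/mol, to ωB97M-V/def2-TZVP, 12.0 kcal/mol. In its class, 299 steps computed alike, the same change comes to -0.7 kcal/mol in the median and to between -1.3 kcal/mol and -0.2 kcal/mol in eight of ten: this step lies inside that span. What to allow for on a next step of this class computed alike: 0.6 kcal/mol around the barrier at M06-2X/def2-TZVP with the class's median added, as in eight of ten or more of these steps. For this step the sum is 11.8 kcal/mol and the barrier at ωB97M-V/def2-TZVP 12.0 kcal/mol: 0.2 kcal/mol apart, within the allowance; without the median added the miss is 0.5 kcal/mol; this step is itself among the 299 steps counted.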